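How high is the barrier of this step, and what does its transition state look like?

Start with what the forecaster could see, and what not. It could see the two structures, the bonds that change, the level and the medium, and it could see no number of the calculation. Here is the step it had in front of it: `C[Si](C)(C)[C@H:6]1[C:3](=O)[CH:5]=[C:1]1CC#N>>C[Si](C)(C)/[CH:6]=[C:1](\CC#N)[CH:5]=[C:3]=O`.

As drawn, from left to right, this step is an electrocyclic ring opening of a cyclobutenone to a vinylketene.

Take the left side first. The reactant holds one four-membered ring. C3 carries the carbonyl oxygen, C6 carries the trimethylsilyl group and one hydrogen, and C1 carries the cyanomethyl group. C1 and C5 share the double bond of the ring. Now the right side. C3-C6 breaks. C3-C5 rises to a double bond, and C3 ends up doubly bonded to both C5 and its oxygen. C1-C6 rises to a double bond, and C5-C1 drops to a single bond. The open chain runs from C6 through C1 and C5 to C3, and both substituents stay on their carbons.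

The forecaster reasoned that the breaking bond would already be weakened in so small a ring. It reasoned that the carbonyl at C3 would accept the electrons of that bond into the forming ketene. The silyl group on C6 was expected to lower the barrier somewhat, because it should stabilise the character developing at C6 during the stretch. The forecaster judged the cyanomethyl group on C1 too remote from the breaking bond to change the picture much. The forecaster concluded that the barrier would sit a little below that of the same ring with no silyl group. The forecaster pictured C3-C6 at the transition state as clearly stretched but not severed. It reasoned that the ketene should be only partly developed at that point, which would put the transition state near the middle of the path.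

Now to the calculation. The level is ωB97M-V/def2-TZVP//B3LYP-D3(BJ)/def2-SVP in the gas phase and the energies are given in electronic energy, unless something else is named; a barrier is counted from the reactant at its lowest located minimum. The step as a whole comes with a -0.1 kcal/mol reaction energy in electronic energy between the separate, relaxed molecules of the two sides at ωB97M-V/def2-TZVP//B3LYP-D3(BJ)/def2-SVP in the gas phase.

Next, the climb between those two sides. Keeping the structures of the saddle point and of the minima on both sides as B3LYP-D3(BJ)/def2-SVP gave them, the barrier in electronic energy above the reactant at its lowest located minimum in the gas phase is 25.2 kcal/mol at B3LYP-D3(BJ)/def2-SVP, 27.6 kcal/mol at M06-2X/6-311+G(d,p), 27.0 kcal/mol at M06-2X/def2-TZVP, 28.8 kcal/mol at ωB97X-D/6-311+G(d,p) and 27.6 kcal/mol at ωB97M-V/def2-TZVP. The blind forecast of 27.0 kcal/mol for the barrier in electronic energy above the reactant at its lowest located minimum at ωB97M-V/def2-TZVP//B3LYP-D3(BJ)/def2-SVP in the gas phase came out 0.6 kcal/mol too low, which counts as a hit.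

What sort of path is this? The saddle point has a single imaginary frequency of 572i cm-1, and the path runs in one stage.

Turn then to the bond that breaks. The optimised structures have C3-C6 at 1.57 Å at the reactant end of the path and C3-C6 at 2.14 Å at the transition state. The forecast of 2.15 Å for C3-C6 came out 0.01 Å too long, which counts as a hit.

How far have the four bonds come at the saddle point? Charges are IAO charges and bond orders are Wiberg bond orders in the IAO basis, at B3LYP-D3(BJ)/def2-SVP. The calculation has C3-C6 with a bond order of 0.42 at the transition state, C3-C5 with a bond order of 1.32 and C1-C6 with a bond order of 1.30. Beside them stands C5-C1 with a bond order of 1.42. C3-C6 has made 57% of its change in bond order. On the position along the path, the blind forecast that the transition state would be central holds: the transition state is central.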